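`COC(=O)[N-:4][N+:6](C)=[CH2:8].Fc1cccc([C:2]#[CH:9])c1>>COC(=O)[N:4]1[N:6](C)[CH2:8][C:2](c2cccc(F)c2)=[CH:9]1`

`COC(=O)[N-:4][N+:6](C)=[CH2:8].N#CC[C:2]#[CH:9]>>COC(=O)[N:4]1[N:6](C)[CH2:8][C:2](CC#N)=[CH:9]1`

The pair shown is made of two reactions of a single class: each time, from left to right as drawn, a 1,3-dipolar cycloaddition of an azomethine imine to an alkyne.

One change between the two: the group on C2 is a fluorinated phenyl ring in the 3-fluorophenyl member and a cyanomethyl group in the cyanomethyl member. Left-hand side, both members: two separate molecules. One is the azomethine imine, the same in both. N4 carries the methyl ester group and a negative formal charge, and N6 carries a methyl group and a positive formal charge. N6 is double-bonded to C8, a methylene end. The other molecule is the alkyne, with a triple bond between C2 and C9, and C9 is the end carbon with its hydrogen.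

Right-hand side, both members: one neutral molecule with a five-membered ring. Reading round the ring: N4, N6, C8, C2, C9, back to N4. New bonds: C8-C2 and N4-C9. Nothing is lost outright between any two atoms. C8-N6 drops to a single bond. C2-C9 is triple on the left-hand side and double on the right-hand side.

The changed group sits directly on C2 on both sides, and C2 is one of the atoms whose bonds change. In the product that places it on the ring, between C8 and C9. In the 3-fluorophenyl member a ring carbon is the attached atom, and the fluorine stands meta to that attachment. In the cyanomethyl member a methylene is the attached atom, and the cyano group is one atom further off from C2.

Two reaction energies within 1.0 kcal/mol of each other are too close to call; otherwise the more negative one is named as the lower; the same structures, those optimised in the gas phase, are used in both media; both reaction energies are defined alike: the difference between the separate, relaxed molecules of the two sides, with the left-hand side subtracted; the four reaction energies are electronic energies, computed at B3LYP-D3(BJ)/def2-SVP.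

Taken in the gas phase, the reaction energy is -66.3 kcal/mol in the 3-fluorophenyl member's case and -71.4 kcal/mol in the cyanomethyl member's; the two differ by 5.1 kcal/mol, with the cyanomethyl member the lower.

The reaction energies in a conductor-like polarizable continuum model of toluene are -63.6 kcal/mol (the 3-fluorophenyl member) and -68.2 kcal/mol (the cyanomethyl member); the cyanomethyl member's reaction energy is the lower of the two, by 4.6 kcal/mol.

The difference, the cyanomethyl member's reaction energy less the 3-fluorophenyl member's, is what a formal exchange would cost or give: the cyanomethyl member's reaction forwards together with the 3-fluorophenyl member's backwards.

On going from the gas phase to the conductor-like model of toluene the reaction energy of the 3-fluorophenyl member shifts by +2.7 kcal/mol, the one of the cyanomethyl member by +3.2 kcal/mol; with its sign, the difference is -5.1 kcal/mol before and -4.6 kcal/mol after the change, 0.5 kcal/mol apart.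

From 257 reactions of this class 263 pairs were formed and counted: a pair's difference changes by a median of 0.3 kcal/mol, against 3.1 kcal/mol for a reaction energy alone, both as sizes; in eight pairs out of ten the change is 0.7 kcal/mol or less; of 197 pairs with a lower member in the gas phase, that member is still the lower in the conductor-like model of toluene in 191, the other one in none, and the call is too close in 6; this pair was itself counted for the class.

Looking ahead to the next pair of this class, take the difference as it stands in the gas phase and use that value in the conductor-like model of toluene: eight pairs out of ten stay within 0.7 kcal/mol; the lower member stays the lower in 191 of 197 pairs that can be ranked; for a single reaction energy the median shift is 3.1 kcal/mol: at least twice a difference's 0.3 kcal/mol; what is measured is the change of medium, not the error of the continuum model.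

In this pair the difference changes by 0.5 kcal/mol, within the rule's 0.7 kcal/mol; and the cyanomethyl member keeps the lower reaction energy from the gas phase to the conductor-like model of toluene.

How often such an estimate holds was counted on some computed cases of the class; for further cases it may hold less often.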